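`O=[C:4]1[CH:6]=[C:1](C2CC2)[C@@H:9]1F`

The bond to be broken is C4-C9, the single bond that joins the carbonyl carbon to the neighbouring ring carbon bearing fluorine. No bond is made between atoms that were unbonded; the remaining changes are changes of order along the chain of atoms that stays connected. C4-C6 rises to a double bond, C1-C9 rises to a double bond, and C6-C1 drops to a single bond. With labels on the reacting atoms, the whole change reads `O=[C:4]1[CH:6]=[C:1](C2CC2)[C@@H:9]1F>>O=[C:4]=[CH:6]/[C:1](C1CC1)=[CH:9]\F`.

The reactant, `O=[C:4]1[CH:6]=[C:1](C2CC2)[C@@H:9]1F`, is a four-membered carbocycle that contains a ketone and one ring double bond. Going round the ring from the carbonyl carbon C4, the next atom is C6, which carries one hydrogen. Then comes C1, which carries a cyclopropyl group, and then C9, which carries one hydrogen and one fluorine atom and is bonded back to C4. C9 is the one stereocentre of the molecule. The cyclopropyl group stands directly on a reacting atom, the alkene carbon bonded to C9, and the fluorine atom stands on an end of the bond that is lost. C6 bears no substituent apart from its hydrogen.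

The product, `O=[C:4]=[CH:6]/[C:1](=[CH:9]\F)C1CC1`, is acyclic apart from its cyclopropyl group. Its oxygen remains on C4, which is now the central carbon of a ketene unit, with C6 as the other carbon of that unit, still carrying its hydrogen. The cyclopropyl group remains on C1, and the fluorine atom and the hydrogen remain on C9, now the terminal carbon of the chain. The stereocentre at C9 is gone, and the product carries a stereogenic double bond in its place. The cyclopropyl group itself is unchanged, a three-membered ring in both structures.

As drawn, this reaction is an electrocyclic ring opening of a cyclobutenone to a vinylketene; a card of that class is counted over 30 such reactions that we have computed ourselves, each with a path that joins its two ends; all of them are computed here along the path that forms the new stereogenic double bond in the (Z) form, and start from a 4-fluorocyclobutenone with a group at position 3. A barrier counts from the minimum at the reactant end of the path; all energies are electronic, at ωB97M-V/def2-TZVP//B3LYP-D3(BJ)/def2-SVP in the gas phase. On the card the middle eight tenths of the barriers run from 24.6 kcal/mol to 38.5 kcal/mol, around a median of 26.0 kcal/mol. As an estimate for a member left out, the median of the others has a mean absolute error of 3.0 kcal/mol; for 77% of the members it lies within two kcal/mol. Left out in its turn, this reaction is given 26.0 kcal/mol. Calculated, the barrier is 37.2 kcal/mol. That lies inside the span of the card's middle eight tenths. The estimate is 11.2 kcal/mol too low; this miss is larger than the card's mean error, 3.0 kcal/mol. At the saddle point, C4-C9 measures 2.07 Å to 2.12 Å in eight of ten of the card's reactions, 2.10 Å by the card's estimate and 2.10 Å in the calculation. By how far its bonds have changed, this is a central transition state.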